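Which bonds have to be made and which broken? Read them off the reaction as drawn: `c1ccc([C:7]#[C:9][CH2:6][O:3][S:5]c2ccccc2)cc1>>c1ccc([C:7](=[C:9]=[CH2:6])[S@:5](c2ccccc2)=[O:3])cc1`. C7-S5 forms and C6-O3 breaks. The step drawn here, read from left to right, is a [2,3]-sigmatropic rearrangement of a propargylic sulfenate to an allenyl sulfoxide.

What is the molecule on the left? It holds an open chain of the five reacting atoms, running C7, C9, C6, O3, S5. C7 carries a phenyl ring and stands in a triple bond to C9. C9 is joined by a single bond to C6, a methylene carbon, and C6 is bonded to O3. O3 is singly bonded to S5, and S5 carries a second phenyl ring, so sulfur has two neighbours here, one oxygen and one carbon.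

And the molecule on the right? Its backbone is the allene C7, C9, C6, with C9 as the middle atom and C6 as the methylene end. C7 carries a phenyl ring and S5. S5 has three neighbours: C7, its phenyl ring and O3. O3 is bonded to S5 alone, and the product is drawn with a defined configuration at S5.

What becomes of the bonds in between? C7-C9, a triple bond on the left, is a double bond on the right. C9-C6 rises to a double bond, and O3-S5 rises to a double bond. Where do the reacting atoms stand at the transition state? They form a ring of five atoms.

One set of geometries, optimised at B3LYP-D3(BJ)/def2-SVP, serves both levels; by reaction energy is meant the difference between the reactant and the product, each at its lowest located minimum; electronic energies in the gas phase are used throughout. At B3LYP-D3(BJ)/def2-SVP this step's reaction energy is 10.4 kcal/mol; at B3LYP-D3(BJ)/def2-TZVP it is -1.6 kcal/mol; that is a shift of -12.0 kcal/mol; the reaction energy's sign turns between the two levels. Among the 89 steps counted for this class, the median shift is -11.8 kcal/mol, with eight of ten between -12.8 kcal/mol and -11.3 kcal/mol; among those counted, this step lies inside that span. With a further step of this class in hand, take 11.8 kcal/mol off the value at B3LYP-D3(BJ)/def2-SVP, and the result estimates its reaction energy at B3LYP-D3(BJ)/def2-TZVP, allowing 1.0 kcal/mol, as far as that span reaches from the median; what the margin covers is the shift's spread among the counted steps, not the error of either level. On this step: 10.4 kcal/mol less 11.8 kcal/mol gives -1.4 kcal/mol, where B3LYP-D3(BJ)/def2-TZVP gives -1.6 kcal/mol; 0.2 kcal/mol apart, inside the margin.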